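The bonds to be made and broken in `c1cc([C:7]2=[CH:8][CH2:1]O[CH2:5]2)ccn1>>c1cc(-[c:7]2[cH:8][cH:1]o[cH:5]2)ccn1.[H][H]` are three: H5-H1 forms, while H5-C5 and C1-H1 break. The step drawn here, read from left to right, is a loss of dihydrogen from a five-membered ring (a 1,4-elimination across the ring). The reactant `[CH:8]1=[C:7](c2ccncc2)[CH2:5]O[CH2:1]1` is a dihydrofuran that carries a pyridine ring. Its five-membered ring runs through C1, the ring oxygen, C5, C7 and C8, so the oxygen stands between C1 and C5. Both of these carbons are methylene groups: C1 bears H1 and one further hydrogen, and C5 bears H5 and one further hydrogen. Apart from the ring oxygen and one ring carbon each, neither C1 nor C5 carries anything but hydrogen. C5 is bonded to C7 and C1 to C8, and the ring's one double bond lies between C7 and C8. C7 bears the pyridine ring, joined through the ring carbon opposite the pyridine nitrogen, and C8 bears one hydrogen. The two carbons that lose hydrogen thus differ in their neighbours: C5 is attached to the carbon that bears the pyridine ring, C1 to the carbon that bears hydrogen. In the same step, C5-C7 rises to a double bond, C8-C1 rises to a double bond, and C7-C8 drops to a single bond. The pyridine ring appears in none of these changes, and the bond that joins it to C7 stays single. What is new in `c1cc(-[c:7]2[cH:8][cH:1]o[cH:5]2)ccn1` is a furan ring, in which C1 and C5 each bear one hydrogen; H5 and H1 leave joined as `[H][H]`. Both barriers are electronic energies in the gas phase, counted from the reactant at its lowest located minimum, on geometries from B3LYP-D3(BJ)/def2-SVP. 52.4 kcal/mol at B3LYP/def2-SVP, 51.2 kcal/mol at B3LYP-D3(BJ)/def2-SVP: this step's barrier moves by -1.2 kcal/mol between the two. That move has a median of -1.5 kcal/mol in its class (149 steps computed alike) and runs from -2.1 kcal/mol to -0.9 kcal/mol in eight of ten: this step lies inside that span. A next step of this class computed alike: its barrier at B3LYP/def2-SVP plus the class's median, give or take 0.6 kcal/mol, is what to expect at B3LYP-D3(BJ)/def2-SVP: it held in eight of ten or more of these steps. Tried on this step: 50.9 kcal/mol expected, 51.2 kcal/mol found at B3LYP-D3(BJ)/def2-SVP: off by 0.3 kcal/mol, inside the allowance.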